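Two substituents stand beside the reacting atoms in this pair: a cyanomethyl group on one end of an azide, and a dimethylamide group on one carbon of a terminal alkyne, as drawn here: `N#CC[N:4]=[N+:1]=[N-:8].CN(C)C(=O)[C:9]#[CH:7]>>CN(C)C(=O)[c:9]1[n:8][n:1][n:4](CC#N)[cH:7]1`. As drawn, from left to right, this step is a 1,3-dipolar cycloaddition of an azide to an alkyne.

The azide, `N#CC[N:4]=[N+:1]=[N-:8]`, is a chain of three nitrogens. N4 carries a methylene group, and that methylene group carries the cyano group, so the carbon of the cyano group stands two bonds from N4. N1 sits in the middle of the chain, bonded to nitrogen on both sides and drawn with a formal positive charge. N8 sits at the open end, bonded to N1 alone and drawn with a formal negative charge. The chain as a whole is neutral.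

The alkyne, `[CH:7]#[C:9]C(=O)N(C)C`, has two reacting carbons joined by a triple bond. C7 is the terminal carbon and bears one hydrogen. C9 bears the carbonyl carbon of the amide, whose nitrogen carries two methyl groups, so the carbonyl carbon is bonded directly to a reacting atom.

Two bonds form, and each joins one molecule to the other. N4-C7 forms between the substituted end of the azide and the terminal carbon of the alkyne. N8-C9 forms between the open end of the azide and the amide-bearing carbon. C7-C9, drawn as a triple bond in the alkyne, stands as a ring bond in the product, and N1-N8 stands in that same ring. Every atom of both molecules remains in the one product.

What is new in the product, `CN(C)C(=O)[c:9]1[cH:7][n:4](CC#N)[n:1][n:8]1`, is a five-membered ring of three nitrogens and two carbons, with the cyanomethyl group on N4, the dimethylamide group on C9 and the hydrogen on C7.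

Both barriers count from the separated molecules, at B3LYP-D3(BJ)/def2-SVP, with geometries and harmonic frequencies of that level, as ideal gases at 298.15 K and 1 atm each; in this class two molecules meet at the saddle point. A Gibbs free energy of activation adds to the electronic barrier the changes in zero-point energy, thermal enthalpy and, times minus the temperature, entropy. The barrier goes from 11.1 kcal/mol in electronic energy to 24.0 kcal/mol in free energy: by +12.9 kcal/mol. Two molecules become one unit at the saddle point, so free motion turns into vibration: the entropy term alone comes to +12.6 kcal/mol. Four in five of 132 counted reactions of the class show a correction from +11.5 kcal/mol to +14.1 kcal/mol, median +12.4 kcal/mol; here it lies inside that range. Adding 12.4 kcal/mol to the electronic barrier of each of these reactions gave the one in free energy to within 1.7 kcal/mol in at least four cases in five: the margin to keep. Here: 23.5 kcal/mol by the sum, 24.0 kcal/mol by the calculation: 0.5 kcal/mol apart, inside the margin.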